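Seeing `C=CCCCCCCCC#CC#C/[CH:1]=[CH:8]\C(C)=O.C1[CH:3]=[CH:2][CH:5]=[CH:9]1.O=c1c(Nc2ccccc2)c(Nc2ccccc2)c1=O>>C=CCCCCCCCC#CC#C[C@@H:1]1[C@H:8](C(C)=O)[C@@H:9]2C[C@H:3]1[CH:2]=[CH:5]2.O=c1c(Nc2ccccc2)c(Nc2ccccc2)c1=O`, the forecaster thought that the two new bonds would form unevenly. Read left to right, the step is a Diels-Alder reaction of an unsaturated carbonyl compound with a thiourea or squaramide beside it. The substrate carries an acetyl group on C8 and a diynyl chain on C1, and the long chain beyond the diyne closes with a terminal alkene. Two bonds form, C1-C3 and C8-C9. C1-C8, C3-C2 and C5-C9 each drop to a single bond, and C2-C5 rises to a double bond. In the product, a one-carbon bridge joins C3 and C9. The diphenylsquaramide is drawn the same on both sides.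

The forecaster assumed that the diphenylsquaramide would take no part in bonding. It reasoned that its two nitrogen-hydrogen groups should keep weak attractive contacts with the ketone oxygen and should draw electron density from the alkene. The forecaster argued that the acetyl group should polarise the alkene and make C1 the electrophilic end. The forecaster thought that the contacts with the ketone oxygen should strengthen this bias. It expected C8 to gain enolate character. The linear diynyl chain should be too small to block the approach to C1. The forecaster concluded that C1-C3 should be the shorter forming bond at the saddle point, with C8-C9 considerably longer. For the energy, the forecaster reasoned from uncatalysed additions of cyclopentadiene to simple enones. It judged that the contacts with the squaramide should lower such a barrier. It expected a stacked reactant arrangement to offset part of that gain through dispersion.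

The energies and geometries come from OrbMol v2 (a neural network potential). The potential imitates ωB97M-V/def2-TZVPD. A small network taught on related steps at the potential's target DFT level corrected geometries and energies alike. Energies are gas-phase electronic energy, measured from the path's first minimum; in that minimum the molecules form one complex. For the height of this step, the calculation gives a barrier of 19.7 kcal/mol. The blind forecast of 12.5 kcal/mol for the barrier turned out 7.2 kcal/mol too low. The balance of the whole step is an energy change of -17.9 kcal/mol, from start to end of the path, where the products remain together as one complex. The start is one located arrangement of the partners, in one conformer, which need not be the lowest.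

Wiberg bond orders stem from GFN2-xTB. The two bonds being made appear as C1-C3 with a bond order of 0.36 at the saddle point and C8-C9 with a bond order of 0.24. The alkene of the substrate shows C1-C8 with a bond order of 1.36. The cyclopentadiene ring contributes C3-C2 with a bond order of 1.42, C2-C5 with a bond order of 1.41 and C5-C9 with a bond order of 1.48.

Distances come next. Two lengths frame the bond at C1: C1-C3 at 1.57 Å at the path's product end and C1-C3 at 2.11 Å in the transition structure. The forecast of 2.05 Å for C1-C3 ended up 0.06 Å too short. The bond at C9 has its own pair: C8-C9 at 1.56 Å at the product end and C8-C9 at 2.32 Å at the transition state. The guess of 2.65 Å for C8-C9 turned out 0.33 Å too long. The drawing leaves out a hydrogen bond from a hydrogen on nitrogen of the diphenylsquaramide to a carbonyl oxygen, present at all three points. Not drawn is a hydrogen bond at all three points, from another hydrogen on nitrogen of the diphenylsquaramide to a carbonyl oxygen. The carbonyl group on the alkene lies away from the diene (exo), and the other approach is not told here.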